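A: Bonds to be made and broken in `CC(=O)c1ccc([C:1]2=[C:3](Cl)[CH2:2][O:7][C:5](=O)[CH2:6]2)cc1>>CC(=O)c1ccc([C:1]([C:3](Cl)=[CH2:2])=[CH2:6])cc1.O=[C:5]=[O:7]`: C6-C5 and C2-O7 break. No new bond joins atoms that start apart.

B: Then where does the rest of the change go?

A: Into bonds that stay in place. C6-C1 rises to a double bond. C3-C2 rises to a double bond. O7-C5 rises to a double bond. C1-C3 drops to a single bond.

B: Read the starting structure for me, atom by atom.

A: It is a six-membered ring with an ester group built into it. C5 bears the carbonyl oxygen and is bonded to O7 and C6. O7 is bonded to C2, a methylene carbon, and C2 is bonded to C3. C6 is also a methylene carbon, and it is bonded to C1. C3 and C1 share the ring double bond. C3 carries chlorine, and C1 carries a benzene ring with an acetyl group at the para position.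

B: So is every bond of that ring on your list?

A: Every one: C1-C3, C3-C2, C2-O7, O7-C5, C6-C5 and C6-C1 all change in the same step.

B: What leaves the ring, and what stays behind?

A: C5 leaves with O7 and its carbonyl oxygen as carbon dioxide, `O=C=O`. The carbons C2, C3, C1 and C6 remain as an open chain, read in that order, with a double bond at each end. That chain is the diene `C=C(Cl)C(=C)c1ccc(C(C)=O)cc1`.

B: Does chlorine enter any of this?

A: No bond to chlorine is on the list; it stays on C3. The aryl ring stays on C1, and C2 and C6 become the methylene ends of the diene.

B: How high is the saddle point for this loss of carbon dioxide?

A: Energies are electronic, at B3LYP-D3(BJ)/def2-SVP; the barrier is counted from the minimum at the reactant end of the path; each number in a solvent rests on single points at the gas-phase geometries and is set against the gas phase; 0.5 kcal/mol or less counts as about the same.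

B: The calculation gives the opening of this ring a barrier of 43.0 kcal/mol in the gas phase.

A: C2 and C6 are the two carbons that give up their bonds to the ester group. In the conductor-like model acetonitrile lowers the barrier by 2.2 kcal/mol and toluene lowers it by 1.2 kcal/mol.

B: In SMD acetonitrile lowers the barrier by 1.6 kcal/mol and toluene lowers it by 0.5 kcal/mol: the second counts as about the same as in the gas phase.

A: Between the conductor-like model and SMD the barrier differs most for toluene: by 0.7 kcal/mol, SMD's being the higher.

B: By charge is meant the IAO charge.

A: The labelled atoms are the ring atoms C1, C2, C3, C5, C6 and O7, and at them C6-C5 and C2-O7 break, C6-C1, C3-C2 and O7-C5 each rises to a double bond, and C1-C3 drops to a single bond.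

B: At the transition state the labelled atoms bear 0.25 e more charge, signs aside, than at the reactant end of the path.

A: In every 100 steps computed alike whose labelled atoms bear over 0.10 e more charge, signs aside, at the transition state, acetonitrile in the conductor-like model lowers the barrier in 64, raises it in 15 and leaves it about the same in 21: this step belongs to the 64 with the lower barrier; in SMD acetonitrile lowers this step's barrier.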